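`C[C:10]1=[C:5](Br)[C:8](=O)[C:7](=[O:1])[N:9]1C>>C/[C:10]([C:5](Br)=[C:8]=O)=[N:9]\C.[C-:7]#[O+:1]`

`CC(=O)[C:5]1=[C:10](C)[N:9](C)[C:7](=[O:1])[C:8]1=[O:6]>>CC(=O)[C:5](/[C:10](C)=[N:9]/C)=[C:8]=[O:6].[C-:7]#[O+:1]`

Read from left to right, both reactions drawn here are of one class: each is a loss of carbon monoxide from a pyrrole-2,3-dione to an imidoylketene.

The bromo member and the acetyl member differ at one spot: C5 carries a bromine atom in the bromo member and an acetyl group in the acetyl member. The rest of the two starting materials is identical. Each is a five-membered ring of four carbons and one nitrogen. Going round the ring, N9 is bonded to C10, C10 is double-bonded to C5, C5 is bonded to C8, C8 to C7, and C7 closes back to N9. N9 and C10 each carry a methyl group. C7 holds its carbonyl oxygen O1 and C8 holds a carbonyl oxygen too, giving an amide carbonyl beside a ketone. In both members, N9-C7 and C7-C8 break. C7 departs with O1 as carbon monoxide, with C7-O1 as its triple bond. The rest of the ring opens into a chain: N9-C10 rises to a double bond, C5-C10 drops to a single bond, and C8-C5 rises to a double bond. The changed group sits on C5, which gains or loses no neighbour; C5 is next to C8, an atom that loses its bond to C7. The products are carbon monoxide and an imidoylketene that keeps the bromine or the acetyl group on C5.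

Two barriers that lie 1.0 kcal/mol or less apart count as too close to call; each structure is the one optimised at B3LYP-D3(BJ)/def2-SVP, whatever the level of its energy; for either member a barrier is the height above the reactant at its lowest located minimum; all barriers here are electronic energies in the gas phase.

At B3LYP-D3(BJ)/def2-SVP, the bromo member has a barrier of 50.7 kcal/mol and the acetyl member one of 50.4 kcal/mol; the gap, 0.3 kcal/mol, is too close to call.

At ωB97M-V/def2-TZVP the calculation gives 48.0 kcal/mol for the bromo member and 46.1 kcal/mol for the acetyl member, a gap of 1.9 kcal/mol with the acetyl member as the lower.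

The change from B3LYP-D3(BJ)/def2-SVP to ωB97M-V/def2-TZVP moves the bromo member's barrier by -2.7 kcal/mol and the acetyl member's by -4.3 kcal/mol; the acetyl member's barrier less the bromo member's makes a gap of -0.3 kcal/mol before the change and of -1.9 kcal/mol after, a move of 1.6 kcal/mol.

Among 202 counted pairs that 139 reactions of the class form, the median size of a barrier's move is 2.7 kcal/mol, that of a gap's move 0.5 kcal/mol; 1.0 kcal/mol or less holds for eight of ten gaps; where the gap is called at B3LYP-D3(BJ)/def2-SVP, in 139 pairs, the order holds at ωB97M-V/def2-TZVP in 118, turns in none and is too close to call in 21; the count holds this pair too.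

Where a further pair of the class comes in, take the gap at B3LYP-D3(BJ)/def2-SVP as the estimate of the gap at ωB97M-V/def2-TZVP, usually to within 1.0 kcal/mol; against a gap's 0.5 kcal/mol, a barrier's own median move is 2.7 kcal/mol: twice as much or more; how true either level is lies outside these numbers.

This pair's own move of the gap, 1.6 kcal/mol, lies beyond the 1.0 kcal/mol of eight in ten; the order of the two is too close to call at B3LYP-D3(BJ)/def2-SVP and called at ωB97M-V/def2-TZVP, with the acetyl member the lower.

How often such an estimate holds was counted on some computed cases of the class; for further cases it may hold less often.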